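A: What does it take to run this step, and what does its transition state look like: `[c:6]1([O-:5])c(nn(-c2ccc(cc2)Cl)c1)-c1n(-c2ccc(cc2)F)c([nH]n1)=S.[CH3:9][Br:7]>>[nH]1c(n(c(-c2[c:6](cn(n2)-c2ccc(Cl)cc2)[O:5][CH3:9])n1)-c1ccc(cc1)F)=S.[Br-:7]`?

B: The forecaster thought that this would be a backside displacement at the methyl carbon C9. The change drawn is a substitution of halide by an aryloxide. As drawn, O5 carries the negative charge and is bonded to C6; O5-C9 forms, C9-Br7 breaks, and the product side shows bromide.

The forecaster judged that the charge on the nucleophile would matter most. It reasoned that O5 would be no localized alkoxide oxygen. The forecaster expected the charge to spread into the pyrazole ring and on toward the triazolethione and aryl groups. That softened oxygen should have a smaller driving force than a simple alkoxide. A real barrier should therefore remain. The forecaster argued that some of the attraction between the two partners would be given up at the transition state, because the charge would be shared between oxygen and bromine. It expected a barrier above that of a bare alkoxide. It reasoned that the strong new carbon-oxygen bond and the stable bromide would make the step release energy. The forecaster judged that this release would be moderate and that the transition state should be fairly central. It expected C9-Br7 to be stretched past its reactant length. The forecaster expected O5-C9 to remain beyond its final length.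

Now we open the calculation. A neural network potential named OrbMol v2 provided the energies and structures. Gas-phase electronic energy is meant, measured from the complex of the two partners, if nothing else is said.

The climb for this step comes out as a barrier of 15.0 kcal/mol. The blind forecast of 14.0 kcal/mol for the barrier proved 1.0 kcal/mol too low. The path started from one initial conformer.

Next comes the geometry of the saddle point. Its three reacting atoms stand with O5-C9-Br7 at 180° in the transition structure. Take the bond that breaks. In the reactant, bromomethane has a C9-Br7 separation of 1.95 Å at the reactant end of the path. The saddle point has C9-Br7 at 2.33 Å in the transition structure. The forecast of 2.33 Å for C9-Br7 proved right to the printed digit.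

How far has each bond changed? GFN2-xTB supplied both the charges and the Wiberg bond orders. In the optimised transition state we find a bond order of 0.59 for C9-Br7 at the transition state, beside a bond order of 0.33 for O5-C9. On the ring side of the oxygen, the same structure has a bond order of 1.33 for O5-C6.

That leaves the length of the bond that forms. The product gives O5-C9 at 1.43 Å at the path's product end. Its counterpart in the saddle point is O5-C9 measuring 2.02 Å at the saddle. The guess of 2.00 Å for O5-C9 ended up 0.02 Å too short. The potential imitates ωB97M-V with def2-TZVPD.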